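On the board we have `Fc1ccc([N:9]=[N+:8]=[N-:3])cc1.CC(=O)OCC[C:4]#[CH:1]>>CC(=O)OCC[c:4]1[n:9](-c2ccc(F)cc2)[n:8][n:3][cH:1]1` on the left and `Fc1ccc([N:9]=[N+:8]=[N-:3])cc1.c1cc(C[C:4]#[CH:1])co1>>Fc1ccc(-[n:9]2[n:8][n:3][cH:1][c:4]2Cc2ccoc2)cc1` on the right. The fluorophenyl azide is the same in both: N9 carries the aryl ring and N3 is the terminal nitrogen. On the alkyne, C1 carries a hydrogen and C4 carries a methylene carbon, in both members. In the acetoxymethyl member that methylene bears a second methylene with the ester oxygen on it; in the 3-furyl member it bears the furan ring. The one change sits on that methylene, one atom removed from C4, on no atom that gains a bond. Two bonds form, N9-C4 and N3-C1. The product is a triazole, a ring of five atoms.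

What should so remote a change do? The forecaster reasoned that neither group stood in conjugation with the triple bond. It argued that the inductive pull of either group on the alkyne would be weak. The frontier orbital energies of the two alkynes should be nearly identical, and the distortion needed to bend the partners toward each other should be the same. The forecaster expected the two barriers to be about the same. A weak contact between the furan ring and the fluorophenyl ring might give the 3-furyl member a slight edge, but the forecaster judged it too small to call the barriers different.

Unless something else is named, an energy here is an electronic energy at ωB97M-V/def2-TZVP on geometries from B3LYP-D3(BJ)/def2-SVP in the gas phase and a barrier is counted from the separated molecules. On the size of the gap, the blind forecast of 0.4 kcal/mol for the gap between the two barriers in electronic energy above the separated molecules at ωB97M-V/def2-TZVP//B3LYP-D3(BJ)/def2-SVP in the gas phase came out 0.8 kcal/mol too small. The blind forecast that the two barriers would come out about the same does not hold: the barrier in electronic energy above the separated molecules at ωB97M-V/def2-TZVP//B3LYP-D3(BJ)/def2-SVP in the gas phase for the 3-furyl member, 18.2 kcal/mol, is lower than that for the acetoxymethyl member, 19.4 kcal/mol. Written as one difference on the board, the barrier in electronic energy above the separated molecules at ωB97M-V/def2-TZVP//B3LYP-D3(BJ)/def2-SVP in the gas phase of the 3-furyl member lies 1.2 kcal/mol below that of the acetoxymethyl member.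

Now we look at each transition state in turn. By bond order is meant the Wiberg bond order in the IAO basis, at B3LYP-D3(BJ)/def2-SVP. The change sits on the chain at C4. The bond we ask about is N9-C4, then N3-C1. The two members are about the same in the mean share of their change in bond order that the two forming bonds have made, the share of its change in bond order that N9-C4 has made, the share of its change in bond order that N3-C1 has made and the synchronicity, all at the transition state. Taking that pair of bonds on its own, N3-C1 and N9-C4 are about equally far along at the transition state of the 3-furyl member. As for the place on the path, the transition state is early in both members.

We follow the step down to the two triazoles, where the reaction energy in electronic energy between the separate, relaxed molecules of the two sides at ωB97M-V/def2-TZVP//B3LYP-D3(BJ)/def2-SVP in the gas phase for the acetoxymethyl member, -73.1 kcal/mol, and that for the 3-furyl member, -72.9 kcal/mol, are about the same. We end on one more pair of barriers, where the barrier in electronic energy above the separated molecules at B3LYP-D3(BJ)/def2-SVP in the gas phase for the acetoxymethyl member, 12.5 kcal/mol, and that for the 3-furyl member, 11.8 kcal/mol, are about the same.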